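The ethoxy member: `O=C1CC[N+:4](=[CH2:5])[N-:2]1.CCO[C:6]#[CH:1]>>CCO[C:6]1=[CH:1][CH2:5][N:4]2CCC(=O)[N:2]21`. The methoxymethyl member: `O=C1CC[N+:4](=[CH2:5])[N-:2]1.COC[C:6]#[CH:1]>>COC[C:6]1=[CH:1][CH2:5][N:4]2CCC(=O)[N:2]21`.

The pair shown is made of two reactions of a single class: each time, from left to right as drawn, a 1,3-dipolar cycloaddition of an azomethine imine to an alkyne.

The single change between the two members sits on C6: the ethoxy member has an ethoxy group there, the methoxymethyl member a methoxymethyl group. On the left of each reaction stand two molecules. The azomethine imine is the same in both members, a ring of five atoms with a carbonyl group in it. Its N4 carries the positive charge and a double bond out to the methylene carbon C5. N2, its neighbour in the ring, carries the negative charge and is bonded to the carbonyl carbon. The partner is an alkyne with a C1-C6 triple bond, a hydrogen on C1 and the varied group on C6. On the right stands one uncharged molecule. Two bonds form, C5-C1 and N2-C6. C5-N4 drops to a single bond, and C1-C6, triple on the left, is double on the right. The new ring has five atoms and shares the nitrogen-nitrogen bond with the old ring. On both sides, each group stands directly on C6, an atom whose bonds change. In the ethoxy member, the group's oxygen is the atom bonded to C6. In the methoxymethyl member, a methylene carbon is bonded to C6, and the oxygen stands one bond beyond it.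

For both members the reaction energy is taken between the separate, relaxed molecules of the two sides, right-hand side less left-hand side; the reaction energies compared are electronic ones, for the gas phase; reactants and products keep the structures optimised at B3LYP-D3(BJ)/def2-SVP, at whichever level their energy is computed; lower means further towards the negative; at 1.0 kcal/mol or less apart, two reaction energies are too close to call.

The reaction energies at B3LYP-D3(BJ)/def2-SVP are -67.6 kcal/mol (the ethoxy member) and -63.4 kcal/mol (the methoxymethyl member); the ethoxy member's reaction energy is the lower of the two, by 4.2 kcal/mol.

Taken at B3LYP-D3(BJ)/def2-TZVP, the reaction energy is -57.9 kcal/mol in the ethoxy member's case and -53.1 kcal/mol in the methoxymethyl member's: a difference of 4.8 kcal/mol, and the ethoxy member lies lower.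

Subtracting the ethoxy member's reaction energy from the methoxymethyl member's gives the energy of a formal exchange: the methoxymethyl member's reaction forwards, the ethoxy member's backwards.

As the level changes, the ethoxy member's reaction energy shifts by +9.7 kcal/mol, the methoxymethyl member's by +10.3 kcal/mol: the difference goes from +4.2 kcal/mol to +4.8 kcal/mol, a change of 0.6 kcal/mol.

From 257 reactions of this class 263 pairs were formed and counted: this change of level shifts a reaction energy by 9.1 kcal/mol and the difference within a pair by 0.4 kcal/mol, median sizes; in eight pairs out of ten the difference changes by at most 0.8 kcal/mol; of 197 pairs with a lower member at B3LYP-D3(BJ)/def2-SVP, that member is still the lower at B3LYP-D3(BJ)/def2-TZVP in 189, the other one in none, and the call is too close in 8; this pair is one of the pairs counted for the class.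

For one more pair from the class, take the difference at B3LYP-D3(BJ)/def2-TZVP to be its value at B3LYP-D3(BJ)/def2-SVP: within 0.8 kcal/mol of that value eight times out of ten; in 189 of the 197 ranked pairs the lower member stays the same; single reaction energies are shifted at least twice as much, 9.1 kcal/mol against 0.4 kcal/mol in the median; the counts compare one setting with the other and give no verdict on either level.

This pair: a change of 0.6 kcal/mol in the difference, within the 0.8 kcal/mol that covers eight pairs in ten; and the ethoxy member keeps the lower reaction energy from B3LYP-D3(BJ)/def2-SVP to B3LYP-D3(BJ)/def2-TZVP.

How often such an estimate holds was counted on some computed cases of the class; for further cases it may hold less often.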